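`CC(C)(C)Oc1cc[c:1](-[c:4]2[n:5][o:9][c:3](=O)[o:6]2)cn1>>CC(C)(C)Oc1cc[c:1]([N:5]=[C:4]=[O:6])cn1.O=[C:3]=[O:9]`

`O=[c:3]1[o:9][n:5][c:4](-[c:1]2ccc(-c3ncco3)nc2)[o:6]1>>O=[C:3]=[O:9].c1coc(-c2cc[c:1]([N:5]=[C:4]=[O:6])cn2)n1`

The two reactions drawn here belong to one class: read from left to right, each is a loss of carbon dioxide from a dioxazolone to an isocyanate (the Lossen type).

The same reacting core stands in the tert-butoxy member and in the oxazol-2-yl member. Each reactant is a five-membered dioxazolone ring attached through one carbon to a six-membered pyridine ring. In the dioxazolone, C4 is bonded to N5, N5 to O9, O9 to C3, C3 to O6 and O6 back to C4; C3 also bears a carbonyl oxygen. C1 is the pyridine carbon attached to C4. In both members, C1-N5 forms, and C1-C4, N5-O9 and C3-O6 break. C4-O6 rises to a double bond, and O9-C3 rises to a double bond. The one group that is changed stands on the pyridine carbon opposite C1, next to the pyridine nitrogen. It therefore sits on neither a reacting atom nor a neighbour of one. In the tert-butoxy member, this group is a tert-butyl group joined to the ring through oxygen. In the oxazol-2-yl member, it is a five-membered oxazole ring joined through the carbon that lies between its own oxygen and nitrogen. Each reaction gives carbon dioxide, which contains C3 and O9, and a pyridyl isocyanate in which N5 is bonded to C1 and C4 links N5 to O6. The changed group remains in place on the isocyanate.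

All barriers here are electronic energies from one level, B3LYP-D3(BJ)/def2-SVP; two barriers that lie 1.0 kcal/mol or less apart count as too close to call; the two barriers have the same kind of zero: the reactant at its lowest located minimum; one set of geometries, from the gas phase, serves both media.

For the tert-butoxy member the barrier in the gas phase is 41.1 kcal/mol, for the oxazol-2-yl member it is 42.0 kcal/mol: the two lie 0.9 kcal/mol apart, too close to call.

The barriers in a conductor-like polarizable continuum model of toluene are 40.7 kcal/mol for the tert-butoxy member and 41.9 kcal/mol for the oxazol-2-yl member, a gap of 1.2 kcal/mol with the tert-butoxy member as the lower.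

Going from the gas phase to the conductor-like model of toluene, the barrier of the tert-butoxy member moves by -0.4 kcal/mol, that of the oxazol-2-yl member by -0.1 kcal/mol; the oxazol-2-yl member's barrier less the tert-butoxy member's makes a gap of +0.9 kcal/mol before the change and of +1.2 kcal/mol after, a move of 0.3 kcal/mol.

Across 269 counted pairs of 190 reactions in this class, a single barrier moves by a median of 0.4 kcal/mol, the gap of a pair by a median of 0.2 kcal/mol, signs left aside; eight of ten gaps stay within 0.5 kcal/mol; taken over the 63 pairs whose gap is called in the gas phase: the same order in the conductor-like model of toluene in 54, the other order in none, too close to call in 9; this pair is one of those counted.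

When a further pair of the class is taken up, take the gap in the gas phase as the estimate of the gap in the conductor-like model of toluene, usually to within 0.5 kcal/mol; against a gap's 0.2 kcal/mol, a barrier's own median move is 0.4 kcal/mol: twice as much or more; these numbers leave aside how near the continuum model comes to the truth.

This pair's gap moves by 0.3 kcal/mol, within the allowance of 0.5 kcal/mol; too close to call in the gas phase, the pair's order is called in the conductor-like model of toluene: the tert-butoxy member has the lower barrier.

How often such an estimate holds was counted on some computed cases of the class; for further cases it may hold less often.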